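The step under study is `CO[c:7]1[cH:2][cH:8]c(=O)o[cH:4]1.CO[C:3]#[CH:5]>>CO[C:7]1=[CH:2][C@@H:8]2C(=O)O[C@H:4]1[CH:5]=[C:3]2OC`. As drawn, from left to right, this step is a Diels-Alder reaction of a 2-pyrone with an alkyne. Two bonds have to be made, C8-C3 and C4-C5, and the drawing shows none broken. The pyrone on the left is a six-membered ring of five carbons and one oxygen, a cyclic ester with a methoxy group on one ring carbon. In this ring C8 carries a hydrogen and stands next to the carbonyl carbon, while C4 carries a hydrogen and stands next to the ring oxygen. C7, bonded to C4 and C2, holds the methoxy group. The alkyne on the left has the triple bond C3-C5, with a second methoxy group on C3 and a hydrogen on C5. The product on the right is one bicyclic lactone. Its bridgeheads, C8 and C4, are linked by three bridges of two atoms each: C2 and C7, C3 and C5, and the carbonyl carbon with the ring oxygen. C8 bears its hydrogen, C2, C3 and the carbonyl carbon; C4 bears its hydrogen, C7, C5 and the ring oxygen. C8-C2 drops to a single bond, C7-C4 drops to a single bond, and C2-C7 rises to a double bond. C3-C5 stands as a double bond in the product. One set of geometries, optimised at B3LYP-D3(BJ)/def2-SVP, serves both levels; the energies are electronic, in the gas phase; each reaction energy is taken between the separate, relaxed molecules of the two sides. At B3LYP/def2-SVP this step's reaction energy is -46.0 kcal/mol; at B3LYP-D3(BJ)/def2-SVP it is -53.5 kcal/mol; that is a shift of -7.5 kcal/mol. In this class, with 389 steps counted, shifts run from -10.6 kcal/mol to -7.8 kcal/mol in eight cases of ten, with a median of -9.0 kcal/mol; this step is among those counted and lies over that span. Given a further step of the class, the class's rule gives its reaction energy at B3LYP-D3(BJ)/def2-SVP as the one at B3LYP/def2-SVP less 9.0 kcal/mol; the margin is 1.6 kcal/mol, as far as that span reaches from the median; the margin tells how well the one level can stand in for the other in this class, not how accurate either is. This step by the rule: -46.0 kcal/mol less 9.0 kcal/mol comes to -55.0 kcal/mol; the value computed at B3LYP-D3(BJ)/def2-SVP is -53.5 kcal/mol; the difference, 1.5 kcal/mol, is inside the margin; since the margin is the span's longer side, a step beyond the end nearer the median can still lie inside it.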